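Begin with the drawing, the only thing that can be trusted before any number: `O=C(c1c([c:6](c2cc(Cl)ccc2n1)[O-:7])C)N1CCNCC1.C[CH2:9][Br:8]>>c1(C)c(nc2c([c:6]1[O:7][CH2:9]C)cc(Cl)cc2)C(N1CCNCC1)=O.[Br-:8]`. O7 carries the formal negative charge and is bonded to C6, a carbon of a fused ring system. One neighbour of C6 bears a methyl group; the other is a ring-fusion carbon. The carbon beyond the methyl-bearing one holds a carbonyl group, and that carbonyl is joined to a six-membered ring with two nitrogens. C9 is a methylene carbon that holds a methyl group and Br8. In the product O7 is bonded to C9, and Br8 stands alone as bromide. So O7-C9 forms and C9-Br8 breaks. As drawn, the step is a substitution of halide by an aryloxide.

What has to be known next? How high does the barrier lie, and can one number answer that? Which kind of energy does it use, and from which zero is it counted?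

A height needs a convention: numbers mean gas-phase electronic energy, counted from the isolated molecules, unless noted. The source of energies and geometries is a neural network potential named OrbMol v2. On that footing the saddle point stands at a barrier of 9.7 kcal/mol above the isolated molecules, in electronic energy. The path began from a single initial conformer.

What does the number become once vibrations enter? In the treatment of low modes after Grimme, each vibration's entropy lies between that of a harmonic oscillator and that of a free rotor, the softer the vibration the closer to the rotor, while zero-point energy and enthalpy stay harmonic. With that treatment the same saddle point comes to a barrier of 22.1 kcal/mol above the isolated molecules, in free energy (Grimme's treatment of low modes, 1 atm and 298 K). Put as a shift, on the scale of free energy, the barrier counted from the separate molecules is 12.4 kcal/mol higher than in electronic energy.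

One question remains: what is the zero? The separated molecules are one choice, and the two partners bound as a pair are another. What does the second choice give? In electronic energy the saddle point lies at a barrier of 21.0 kcal/mol above the complex of the two partners, in electronic energy. From the complex of both partners the electronic barrier is 11.3 kcal/mol higher than from the isolated molecules. And in free energy? The calculation arrives at a barrier of 20.5 kcal/mol above the complex of both partners, in free energy. The potential was built to copy ωB97M-V with def2-TZVPD.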